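The forecaster had only the drawn structures, the list of bonds that change, and the question. It had no geometry and no energy from any calculation. What it could see is this: `c1c[c:6]([NH2:4])[c:8]([CH3:3])o1>>[H]/[N:4]=[C:6]1/C=CO[C:8]1=[CH2:3].[H][H]`. The starting material `[CH3:3][c:8]1occ[c:6]1[NH2:4]` is a furan that carries an amino group on C6 and a methyl group on the neighbouring ring carbon C8. One hydrogen of the amino group, H4, and one hydrogen of the methyl group, H3, leave as dihydrogen. That means N4-H4 breaks, C3-H3 breaks, and H3-H4 forms. In the drawn product C3-C8 rises to a double bond and C6-N4 rises to a double bond as well, so the ring ends up with a methylene group and an imine hanging off adjacent carbons. The six atoms H4, N4, C6, C8, C3 and H3 close a ring at the transition state.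

From this the forecaster reasoned that two sigma bonds to hydrogen would be traded for one bond between the hydrogens plus two pi bonds. It reasoned that the furan would also give up its special ring stabilisation, so the step should cost a great deal of energy. The forecaster thought that the ring oxygen would stabilise the starting amine and so make that cost greater. It held that the lone pair on nitrogen would help the imine form, but that this help would be too small to balance the cost. Because the step was expected to be so costly, the forecaster expected a transition state that looks like the products. The breaking bonds should then be stretched well past their normal lengths. C3-H3 was guessed with a clear stretch, and the H3-H4 distance was expected to be only somewhat above that of free dihydrogen. For the barrier, the forecaster argued that losing dihydrogen in one go would already be hard in an ordinary system, and that giving up the ring stabilisation would add to it.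

Now to the geometry. In the starting material the calculation gives C3-H3 at 1.10 Å at the reactant end of the path and N4-H4 at 1.02 Å. At the saddle point it gives 0.94 Å for H3-H4 and 1.66 Å for C3-H3 and 1.53 Å for N4-H4 at the transition state. For reference, the finished dihydrogen has H3-H4 at 0.77 Å at the product end of the path.

How far along are the bonds? A word on definitions: charges are IAO charges and bond orders are Wiberg bond orders in the IAO basis, at B3LYP-D3(BJ)/def2-SVP. By that count the calculation finds that on average the three forming and breaking bonds stand at 62% of their change in bond order at the transition state. For the two bonds to hydrogen that are given up, the bond order of C3-H3 at the transition state, 0.34, and that of N4-H4, 0.34, are about the same. The calculation also finds that along the path the bonds change in one stage. The carbon skeleton responds too, and the calculation shows C3-C8 with a bond order of 1.44 at the transition state and C6-N4 with a bond order of 1.42.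

The energies need their convention: what follows is electronic energy at ωB97M-V/def2-TZVP on geometries from B3LYP-D3(BJ)/def2-SVP in the gas phase wherever nothing else is named, with each barrier counted from the minimum at the reactant end of the path. The calculation gives a 77.7 kcal/mol barrier in electronic energy above the minimum at the reactant end of the path at ωB97M-V/def2-TZVP//B3LYP-D3(BJ)/def2-SVP in the gas phase. Across the whole step it gives a reaction energy of 42.1 kcal/mol in electronic energy between the minima at the two ends of the path at ωB97M-V/def2-TZVP//B3LYP-D3(BJ)/def2-SVP in the gas phase.

That leaves the guesses, one at a time. On the look of the saddle point, the blind forecast that the transition state would be late holds: the transition state is late. On the distance between the two hydrogens, the blind forecast of 0.98 Å for H3-H4 at the transition state came out 0.04 Å too long, which counts as a hit. On the methyl hydrogen, the forecast of 1.50 Å for C3-H3 came out 0.16 Å too short. On the energy, the blind forecast of 72.0 kcal/mol for the barrier in electronic energy above the minimum at the reactant end of the path at ωB97M-V/def2-TZVP//B3LYP-D3(BJ)/def2-SVP in the gas phase came out 5.7 kcal/mol too low.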